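In `C=[C-:1]/[N+:7](C)=[CH:4]/[CH2:6][C:3](N)=O>>C=[C:1]([C:3](N)=O)[N:7](C)[CH:4]=[CH2:6]`, C3-C1 forms. C3-C6 breaks. A carbon-carbon bond forms, a carbon-carbon bond breaks, a carbon-carbon single bond becomes a double bond and a carbon-nitrogen double bond becomes a single bond: this pattern the step shares with the other members of its class, steps that start from one molecule, all from a public data set, all recomputed alike. The sorting looks at the changing bonds and at which of them share an atom, at nothing beyond in the molecule; the members hold up to 9 non-hydrogen atoms. The reactant `C=[C-:1]/[N+:7](C)=[CH:4]/[CH2:6][C:3](N)=O` is a single molecule with two formal charges, negative on C1 and positive on N7. C1 carries a double bond to a terminal methylene carbon and a single bond to N7, and it bears no hydrogen. N7 carries a methyl group and a double bond to C4. C4 bears one hydrogen and is bonded to C6, a methylene carbon. C6 in turn carries C3, the carbonyl carbon of a primary amide group, with its oxygen and its amino nitrogen. C1 and C6 are the two ends of a chain of four atoms, C1, N7, C4 and C6, and C3 passes from one end to the other. C4-C6 rises to a double bond and N7-C4 drops to a single bond. In the product `[CH2:6]=[CH:4][N:7](C)[C:1](=C)[C:3](N)=O` both formal charges are gone: C1 now bears the amide carbon C3 beside its methylene carbon and N7, N7 is a neutral nitrogen with three single bonds, and C4 and C6 make up a vinyl group on N7. Gas phase, electronic energies, barriers from the minimum at the reactant end of the path; the geometries come from B3LYP-D3(BJ)/def2-SVP. From M06-2X/def2-TZVP to ωB97M-V/def2-TZVP this step's barrier goes from 52.9 kcal/mol to 52.3 kcal/mol: by -0.6 kcal/mol. That move has a median of -1.1 kcal/mol in its class (38 steps computed alike) and runs from -2.1 kcal/mol to -0.3 kcal/mol in eight of ten: this step lies inside that span. Take the barrier at M06-2X/def2-TZVP of a next step computed alike and add the median of its class; the barrier at ωB97M-V/def2-TZVP should lie within 1.0 kcal/mol of that: in the class itself that held for eight of ten or more of the steps. Left as it stands, this step's 52.9 kcal/mol at M06-2X/def2-TZVP lies 0.6 kcal/mol from its barrier at ωB97M-V/def2-TZVP; the sum with the median, 51.8 kcal/mol, is 0.5 kcal/mol off, within the allowance. This step belongs to the 38 steps counted.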